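What can be read off before anything is computed? The nitrone `C[C:1]1=[N+:3]([O-:4])CCC1` is a ring of five atoms. Its carbon C1 carries a methyl group and is double-bonded to N3. N3 in turn carries the oxygen O4, with a positive formal charge on N3 and a negative one on O4. One reacting end of this molecule therefore has a methyl group and two ring neighbours, and the other is a terminal oxygen. The alkyne `c1cc([C:2]#[CH:8])co1` has a furan ring on C2 and a hydrogen on C8.

Which atoms can meet? Two pairings exist, and each forms two bonds. In `C[C:1]1=[N+:3]([O-:4])CCC1.c1cc([C:2]#[CH:8])co1>>C[C@:1]12CCC[N:3]1[O:4][CH:8]=[C:2]2c1ccoc1` C1-C2 forms and O4-C8 forms: this is the substituted carbon at carbon path. In `C[C:1]1=[N+:3]([O-:4])CCC1.c1cc([C:2]#[CH:8])co1>>C[C@@:1]12CCC[N:3]1[O:4][C:2](c1ccoc1)=[CH:8]2` C1-C8 forms and O4-C2 forms: this is the substituted carbon at oxygen path. On both, C1-N3 drops to a single bond, C2-C8 drops from a triple to a double bond, and the new ring holds C1, N3, O4, C2 and C8.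

Which pairing would a reader of the drawings pick? The forecaster reasoned that C1 should reach toward the bare terminal carbon C8 because the methyl group and the ring already surround it. It reasoned that the small oxygen O4 could bond comfortably to C2. The forecaster argued that the furan ring should give C8 the larger coefficient in the accepting orbital of the alkyne and, mistakenly, that the donating orbital of the nitrone should be largest on C1, when in a nitrone it is largest on the oxygen. The forecaster expected that the path forming C1-C8 and O4-C2 would have the lower barrier.

Energies are given in electronic energy at ωB97M-V/def2-TZVP//B3LYP-D3(BJ)/def2-SVP in the gas phase and a barrier is counted from the separated molecules, unless something else is named. The blind forecast that the substituted carbon at oxygen path would have the lower barrier does not hold: the barrier in electronic energy above the separated molecules at ωB97M-V/def2-TZVP//B3LYP-D3(BJ)/def2-SVP in the gas phase on the substituted carbon at oxygen path, 12.5 kcal/mol, and that on the substituted carbon at carbon path, 13.2 kcal/mol, are about the same.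

A barrier is one number, so what stands behind it? Before any word on progress or charge, the terms need fixing: the charges are IAO charges and the bond orders are of Wiberg's kind, in the IAO basis, at B3LYP-D3(BJ)/def2-SVP. The transition state is early in both paths. How wide are the gaps between the reacting atoms? At each saddle point the reacting atoms form a ring of five atoms. The optimised structure of one path has 2.13 Å for C1-C8 and 2.17 Å for O4-C2 at the transition state of the substituted carbon at oxygen path. The other structure has 2.33 Å for C1-C2 and 1.91 Å for O4-C8 at the transition state of the substituted carbon at carbon path.

Can the two barriers be told apart with any confidence? The barrier in electronic energy above the separated molecules at ωB97M-V/def2-TZVP//B3LYP-D3(BJ)/def2-SVP in the gas phase of the substituted carbon at carbon path and that of the substituted carbon at oxygen path lie 0.7 kcal/mol apart, which counts as about the same. A sceptic then has to ask what a gap of that kind allows one to say, and the answer is plain: the substituted carbon at oxygen path and the substituted carbon at carbon path lie too close to name a winner.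

Do the saddle points at least differ in how they hold their charge? Start with the oxygen: the charge on O4 at the transition state of the substituted carbon at oxygen path, -0.45 e, is more negative than that at the transition state of the substituted carbon at carbon path, -0.40 e. What about C1, the atom with the methyl group? The charge on C1 at the transition state of the substituted carbon at oxygen path, 0.13 e, and that at the transition state of the substituted carbon at carbon path, 0.13 e, are about the same. And the two alkyne carbons? One saddle point carries C8 with a charge of -0.29 e at the transition state of the substituted carbon at oxygen path beside C2 with a charge of 0.01 e. The other carries C2 with a charge of -0.14 e at the transition state of the substituted carbon at carbon path beside C8 with a charge of -0.12 e.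

How do the two products compare, once the ring is closed? The reaction energy in electronic energy between the separate, relaxed molecules of the two sides at ωB97M-V/def2-TZVP//B3LYP-D3(BJ)/def2-SVP in the gas phase on the substituted carbon at carbon path, -46.8 kcal/mol, is higher than that on the substituted carbon at oxygen path, -48.6 kcal/mol.

One check remains: what do the barriers look like at the level that supplied the geometries? The barrier in electronic energy above the separated molecules at B3LYP-D3(BJ)/def2-SVP in the gas phase on the substituted carbon at oxygen path, 7.6 kcal/mol, is lower than that on the substituted carbon at carbon path, 8.8 kcal/mol.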